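On seeing the two structures, the forecaster thought of a hydrogen hopping within one molecule. Put them side by side yourself: the reactant is `N=[C:6]=[C:1](N)[CH2:4]N` and the product is `[H]/N=[CH:6]/[C:1](N)=[CH:4]/N`. What changes between the two drawings? C4-H4 breaks and C6-H4 forms. C1-C6 drops to a single bond, and C1-C4 rises to a double bond. The reacting atoms C4, C1, C6 and H4 form a ring of four atoms at the transition state.

How did the reasoning go on from there? The forecaster reasoned that a hydrogen bridging two carbons that are not bonded to each other would be geometrically awkward. It reasoned that the angles at C1 would have to be compressed, and it expected this alone to make the barrier large. The forecaster thought that the amino group on the carbon giving up the hydrogen would help a little, by steadying positive charge as the hydrogen left with hydride-like character. It expected the accepting carbon to take such a hydrogen readily, and it expected the amino group on C1 to add some push. The forecaster judged that the conjugated product should be much the stabler side, and it expected this to pull the barrier down somewhat. In the forecaster's view the four-membered array would nevertheless decide the height of the barrier.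

And the geometry? The forecaster expected both partial bonds to the hydrogen to be long and roughly alike, and it expected the breaking one to be slightly the shorter of the two because of the energy released. The forecaster concluded that the transition state should count as central, since it pictured both bonds stretched well beyond their resting lengths.

The RGD1 data set reports no path followed from this saddle point at a DFT level; it assigned the saddle point to this reaction with a trained classifier. The saddle point and the energies are the set's: electronic energies at B3LYP-D3/TZVP in the gas phase, each side as the set optimised it. Ours, at B3LYP-D3(BJ)/def2-SVP on the set's geometries, are the bond orders (Wiberg, IAO basis) and the IAO charges. The direction told here is the opposite of the one that the set lists, and the barrier at the set's level is counted from the set's own energies of the saddle point and of the side told here as the reactant.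

Look at the breaking bond in the optimised saddle point: you find a C4-H4 distance of 1.49 Å at the transition state. On this length, the forecast of 1.38 Å for C4-H4 came out 0.11 Å too short, which counts as a hit. The forming bond comes next, and the same structure has a C6-H4 distance of 1.47 Å. The forecast of 1.50 Å for C6-H4 came out 0.03 Å too long, which counts as a hit.

How far has each bond changed at the saddle point? In bond orders, the calculation shows C4-H4 with a bond order of 0.43 and C6-H4 with a bond order of 0.41. As shares of the change, C4-H4 has made 54% of its change in bond order, and C6-H4 has made 44% of its change in bond order. The carbon skeleton has C1-C6 with a bond order of 1.46 and C1-C4 with a bond order of 1.15. As for the position of the saddle point between the two sides: the blind forecast that the transition state would be central holds: the transition state is central.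

Now the energies. Between the two sides the data set's numbers give a reaction energy of -22.2 kcal/mol. For the way back you read a reverse barrier of 67.2 kcal/mol above the product. How high is the climb in the direction told? The saddle point stands as a 45.0 kcal/mol barrier above the reactant. Here the blind forecast of 48.0 kcal/mol for the barrier came out 3.0 kcal/mol too high.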